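`CC(=O)c1ccc([S@:7]([CH2:9][CH:4]=[CH2:8])=[O:3])cc1`

The ring of atoms in which the bonds change has five members, S7, O3, C8, C4 and C9, and the reaction as drawn is `CC(=O)c1ccc([S@:7]([CH2:9][CH:4]=[CH2:8])=[O:3])cc1>>CC(=O)c1ccc([S:7][O:3][CH2:8][CH:4]=[CH2:9])cc1`. The reactant is an allyl aryl sulfoxide. Its sulfur, S7, is a stereocentre drawn with one configuration, and it bears the oxygen O3, the methylene carbon C9 and a benzene ring. That ring carries an acetyl group para to sulfur. C9 is joined to C4, which bears one hydrogen, and a double bond joins C4 to C8, a terminal carbon with two hydrogens. No substituent other than hydrogen stands on C9, C4 or C8. In the rearrangement the new bond C8-O3 forms at the terminal carbon while C9-S7 breaks, which detaches the allyl part from sulfur at its original carbon. S7-O3 drops to a single bond, C8-C4 drops to a single bond, and C4-C9 rises to a double bond. The product is an allyl sulfenate ester, in which O3 bears C8 and S7 has two single bonds, to O3 and to the benzene ring, while C9 is now the terminal alkene carbon. For this reaction's class there is a card (the numbers of one class's reactions, counted together), made from 32 reactions that we computed ourselves; as drawn, each is a [2,3]-sigmatropic rearrangement of an allylic sulfoxide or selenoxide (the Mislow-Evans type); all of them start from an allyl methyl sulfoxide with a group on the middle carbon or an (E) group on the far end carbon of the allyl part, or a sulfoxide with an unsubstituted allyl group and a carbon group other than methyl on sulfur; their size: 11 to 15 non-hydrogen atoms in all. At ωB97M-V/def2-TZVP//B3LYP-D3(BJ)/def2-SVP in the gas phase, all energies are electronic; a barrier counts from the minimum at the reactant end of the path. 24.4 kcal/mol is the card's median barrier, and 23.0 kcal/mol to 26.3 kcal/mol holds eight of ten of its barriers. On its own members, one left out at a time, the card's estimate errs by 1.3 kcal/mol on the mean and stays within two kcal/mol for 81% of them. Without this reaction in the count the card's median, its estimate, is 24.5 kcal/mol. The barrier that the calculation finds for this reaction is 23.4 kcal/mol. This barrier lies inside the span in which eight of ten of the card's barriers lie. The estimate came out 1.1 kcal/mol too high, a miss about as large as the card's mean error of 1.3 kcal/mol. At the saddle point, C8-O3: between 2.03 Å and 2.13 Å in eight of ten of the card's reactions, 2.06 Å by the card's estimate, 2.13 Å in the calculation; C9-S7: between 2.44 Å and 2.61 Å in eight of ten of the card's reactions, 2.48 Å by the card's estimate, 2.48 Å in the calculation.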